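On seeing the two structures, the forecaster thought of an amino group that should be drawn to the middle carbon of a ketene. The forecaster reasoned that the nitrogen lone pair would attack that carbon readily, and that the amide made this way would be a very stable group. Against this, the forecaster argued that the carbon-nitrogen bond at the enamine carbon would be costly to give up, since nothing would help the nitrogen to leave. It reasoned as well that the compact arrangement needed at the saddle point would be awkward to reach. The barrier was therefore expected to stand above that of a plain addition to a ketene, but the forecaster judged that it would not be prohibitive. Of the two new bonds, the one from nitrogen to the ketene carbon was expected to be the more advanced and the tighter of the pair. The carbon-carbon bond of the small ring should, in the forecaster's view, be the longer one, because two flat carbons would have to bend to make it. With a stable amide set against a demanding small ring, the forecaster concluded that the transition state would be central.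

Now the structures themselves. The reactant `C=[C:8](C[CH:7]=[C:6]=O)[NH2:2]` carries the amino nitrogen N2 on C8, a carbon that also bears a terminal methylene group by a double bond. One methylene link joins C8 to C7, and C7 is doubly bonded to the ketene carbon C6. In the product `C=[C:8]1C[CH:7]1[C:6](=O)[NH2:2]` the nitrogen sits on C6 as a primary amide, and C7, C8 and the linking methylene make a three-membered ring. Between the two pictures C8-N2 breaks, C7-C8 forms and C6-N2 forms. The drawn double bond C7-C6 drops to a single bond. The four reacting atoms, N2, C8, C7 and C6, make a four-membered ring at the transition state.

What does that ring look like? The calculation gives lengths of 2.02 Å for C8-N2 and 1.98 Å for C7-C8 and 1.50 Å for C6-N2 at the transition state. On what the next numbers mean: bond orders are Wiberg bond orders in the IAO basis and charges are IAO charges, at B3LYP-D3(BJ)/def2-SVP on the data set's geometries. At the saddle point the calculation finds C8-N2 with a bond order of 0.37 at the transition state and C7-C6 with a bond order of 1.27. On the two new bonds: the bond order of C6-N2 at the transition state, 0.86, is larger than that of C7-C8, 0.43. Set against reactant and product, C8-N2 has made 66% of its change in bond order at the transition state, C6-N2 has made 66% of its change in bond order, and C7-C8 has made 44% of its change in bond order. Over the set, the three forming and breaking bonds have made 58% of their change in bond order on average. The charges there come out as a charge of -0.46 e on N2 and a charge of 0.39 e on C6.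

How high is the hill? A word on conventions comes before the energies: unless something else is named, an energy here is an electronic energy at B3LYP-D3/TZVP in the gas phase, and a barrier is counted from the reactant as the data set optimised it on its own. The energies are the RGD1 data set's own, at B3LYP-D3/TZVP; the set assigned the saddle point to this reaction with a trained classifier and reports no path followed from it at a DFT level; bond orders and charges are ours, at B3LYP-D3(BJ)/def2-SVP on the data set's geometries. The data set lists this step in the opposite direction: the side told here as the reactant is the one that it lists as the product, and the barrier told here is counted from the data set's own energies of the saddle point and of that side. For the step as drawn above the calculation gives a 61.8 kcal/mol barrier in electronic energy at B3LYP-D3/TZVP in the gas phase (above the reactant as the data set optimised it on its own). The two sides are set apart by a reaction energy of -0.3 kcal/mol in electronic energy at B3LYP-D3/TZVP in the gas phase (between the molecules of the two sides, each as the data set optimised it on its own). For the way back the calculation gives a reverse barrier in electronic energy at B3LYP-D3/TZVP in the gas phase (above the product as the data set optimised it on its own) that comes to 62.1 kcal/mol.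

That leaves the verdicts, item by item. On the barrier: the blind forecast of 40.0 kcal/mol for the barrier in electronic energy at B3LYP-D3/TZVP in the gas phase (above the reactant as the data set optimised it on its own) was 21.8 kcal/mol too low. On the ring-closing carbon-carbon bond: the blind forecast of 2.25 Å for C7-C8 at the transition state was 0.27 Å too long. On the new bond to nitrogen: the forecast of 2.00 Å for C6-N2 was 0.50 Å too long. On the position of the saddle point: the blind forecast that the transition state would be central holds: the transition state is central.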